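What has to be known at the start is which groups sit on the reacting atoms, and the drawing answers that: `C=CC[N:5]=[N+:3]=[N-:8].c1coc(C[C:1]#[CH:4])n1>>C=CC[n:5]1[n:3][n:8][cH:4][c:1]1Cc1ncco1`. In the azide, N5 carries the allyl group, N3 is the central nitrogen with the formal plus charge, and N8 is the end nitrogen with the formal minus charge and no substituent. In the alkyne, C4 is the terminal carbon and carries a hydrogen, while C1 carries a methylene group that leads to the oxazole ring. The allyl double bond and the oxazole ring contain none of the labelled atoms. Two bonds form, N5-C1 and N8-C4. C1-C4 is drawn as a triple bond on the left and as a ring bond on the right. The product has a five-membered ring with three nitrogen atoms, and the allyl group on N5 and the methylene group on C1 stand on neighbouring ring atoms. The step drawn here, read from left to right, is a 1,3-dipolar cycloaddition of an azide to an alkyne.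

What does the drawing leave open? How high is the barrier, and how large is the reaction energy? How far do those numbers differ from one level to another? And at which level was the saddle point itself located? The saddle point and the minima on both sides were optimised at B3LYP-D3(BJ)/def2-SVP, and every other level here is a single point on those structures.

Unless something else is named, an energy here is an electronic energy at B3LYP-D3(BJ)/def2-SVP in the gas phase and a barrier is counted from the separated molecules. The climb to the saddle point comes out as a 9.2 kcal/mol barrier above the separated molecules, in electronic energy at B3LYP-D3(BJ)/def2-SVP in the gas phase. For the whole step the calculation gives a -79.6 kcal/mol reaction energy between the separate, relaxed molecules of the two sides, in electronic energy at B3LYP-D3(BJ)/def2-SVP in the gas phase.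

Which level is the next to ask? PBE0-D3(BJ)/def2-SVP has the same basis set in its name as the geometry's own level. Its barrier stands as a 9.1 kcal/mol barrier above the separated molecules, in electronic energy at PBE0-D3(BJ)/def2-SVP//B3LYP-D3(BJ)/def2-SVP in the gas phase. The step as a whole comes to a -88.8 kcal/mol reaction energy between the separate, relaxed molecules of the two sides, in electronic energy at PBE0-D3(BJ)/def2-SVP//B3LYP-D3(BJ)/def2-SVP in the gas phase. Going from B3LYP-D3(BJ)/def2-SVP to PBE0-D3(BJ)/def2-SVP//B3LYP-D3(BJ)/def2-SVP, in electronic energy in the gas phase, moves the barrier, counted from the separated molecules, by 0.1 kcal/mol: the two values count as about the same.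

The remaining levels carry other basis sets in their names. What does M06-2X/6-311+G(d,p) report? Here the step faces a 16.0 kcal/mol barrier above the separated molecules, in electronic energy at M06-2X/6-311+G(d,p)//B3LYP-D3(BJ)/def2-SVP in the gas phase. Its two sides differ by a -77.7 kcal/mol reaction energy between the separate, relaxed molecules of the two sides, in electronic energy at M06-2X/6-311+G(d,p)//B3LYP-D3(BJ)/def2-SVP in the gas phase. Going from B3LYP-D3(BJ)/def2-SVP to M06-2X/6-311+G(d,p)//B3LYP-D3(BJ)/def2-SVP, in electronic energy in the gas phase, raises the barrier, counted from the separated molecules, by 6.8 kcal/mol.

Two levels remain, and their names share a basis set. What is the answer from ωB97M-V/def2-TZVP? The step now faces a 16.5 kcal/mol barrier above the separated molecules, in electronic energy at ωB97M-V/def2-TZVP//B3LYP-D3(BJ)/def2-SVP in the gas phase. Its two sides differ by a -78.1 kcal/mol reaction energy between the separate, relaxed molecules of the two sides, in electronic energy at ωB97M-V/def2-TZVP//B3LYP-D3(BJ)/def2-SVP in the gas phase. Going from B3LYP-D3(BJ)/def2-SVP to ωB97M-V/def2-TZVP//B3LYP-D3(BJ)/def2-SVP, in electronic energy in the gas phase, raises the barrier, counted from the separated molecules, by 7.3 kcal/mol.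

And the answer from ωB97X-D/def2-TZVP? The saddle point stands at an 18.6 kcal/mol barrier above the separated molecules, in electronic energy at ωB97X-D/def2-TZVP//B3LYP-D3(BJ)/def2-SVP in the gas phase. The whole step comes to a -77.5 kcal/mol reaction energy between the separate, relaxed molecules of the two sides, in electronic energy at ωB97X-D/def2-TZVP//B3LYP-D3(BJ)/def2-SVP in the gas phase. Going from B3LYP-D3(BJ)/def2-SVP to ωB97X-D/def2-TZVP//B3LYP-D3(BJ)/def2-SVP, in electronic energy in the gas phase, raises the barrier, counted from the separated molecules, by 9.4 kcal/mol.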